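`COC/[C:8](=[N:3]\C)[N:7]=[N+:9]=[N-:4]`

One new bond has to be made, N3-N4, and no bond has to be broken: in the reaction `COC/[C:8](=[N:3]\C)[N:7]=[N+:9]=[N-:4]>>COC[c:8]1[n:3](C)[n:4][n:9][n:7]1`, the terminal nitrogen N4 of an azide group joins the doubly bonded nitrogen N3 of the same molecule. In the same step, C8-N7 gains double-bond character and N3-C8 drops to a single bond. The reactant, `COC/[C:8](=[N:3]\C)[N:7]=[N+:9]=[N-:4]`, is an open-chain molecule built around C8. This carbon has three neighbours: N3, N7 and the methylene carbon of a methoxymethyl group. N3 carries a methyl group. N7 is the inner nitrogen of the azide group, which runs from N7 through N9 to N4. As drawn, N9 bears a formal positive charge and N4 a formal negative charge, and the molecule as a whole is neutral. The atoms N3, C8, N7, N9 and N4 form an unbranched chain, so the new bond joins the two ends of that chain. The product is `COC[c:8]1[n:3](C)[n:4][n:9][n:7]1`, and no atom in it is drawn with a formal charge. It is a tetrazole, a five-membered ring of one carbon atom and four nitrogen atoms. Read round the ring, the atoms run C8, N3, N4, N9, N7, and N7 is bonded back to C8. N3 keeps its methyl group and is now a ring nitrogen. C8 keeps the methoxymethyl group and is the only ring carbon. These two groups therefore stand on neighbouring ring atoms, and the ether oxygen stays outside the ring, attached through the methylene carbon. N4, N9 and N7 carry no substituent in the product. For this reaction's class there is a card, counted over 34 reactions that we computed ourselves; as drawn, each is an azide-tetrazole ring closure, and each has a path that joins its two ends; all of them start from an N-methylimidoyl azide. The level is ωB97M-V/def2-TZVP//B3LYP-D3(BJ)/def2-SVP in the gas phase, the energies are electronic, and a barrier counts from the minimum at the reactant end of the path. On the card the middle eight tenths of the barriers run from 13.6 kcal/mol to 14.0 kcal/mol, around a median of 13.8 kcal/mol. How far such an estimate carries, the members show: left out in turn and given the median of the others, they are missed by 0.2 kcal/mol on the mean; for 100% of them the estimate lies within two kcal/mol. Made without this reaction, the estimate is 13.8 kcal/mol. Calculated, the barrier is 13.6 kcal/mol. This barrier lies at the lower edge of the span in which eight of ten of the card's barriers lie. The estimate missed by 0.2 kcal/mol, too high; that is about as large as the card's mean error of 0.2 kcal/mol. At the saddle point, N3-N4: between 2.18 Å and 2.20 Å in eight of ten of the card's reactions, 2.19 Å by the card's estimate, 2.20 Å in the calculation. As judged by how far its bonds have changed, the saddle point is early.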